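The reaction as drawn is `N#C[C:9]1=[C:8](C#N)[C@@:10]2(c3ccccn3)[CH:1]=[CH:3][C@@H:5]1[CH2:11][CH2:6]2>>N#C[c:9]1[c:8](C#N)[c:10](-c2ccccn2)[cH:1][cH:3][cH:5]1.[CH2:11]=[CH2:6]`. As drawn, from left to right, this step is a retro-Diels-Alder loss of an alkene from a bicyclooctadiene to an arene.

Two bonds have to break, C10-C6 and C5-C11, and these are the two links that tie the saturated bridge to the rest of the reactant. No link appears on the product side between atoms that are unbonded in the reactant. The reactant is a bicyclic molecule with C10 and C5 as its bridgehead atoms, and three bridges span them: C8 and C9, C1 and C3, C6 and C11. C8-C9 and C3-C1 are drawn as double bonds, and C11-C6 is drawn as a single bond. C11-C6 rises to a double bond, and the two methylene ends become ethylene, the smaller product, which carries no substituent. The other product is a benzene ring built from C10, C8, C9, C5, C3 and C1. In that ring, C10-C8, C10-C1, C9-C5 and C5-C3, all drawn single in the reactant, gain double-bond character. C8 and C9 each carry a cyano group. C10 carries a pyridyl group, attached through the ring carbon next to the pyridine nitrogen, whereas C5 carries a hydrogen atom, which makes the two bridgeheads different: C10-C6 ends at the carbon with the pyridyl group, C5-C11 at the carbon with the hydrogen. C10 and C5 are drawn as stereocentres in the reactant, and neither is a stereocentre in the arene.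

Energies, geometries and harmonic frequencies alike come from B3LYP-D3(BJ)/def2-SVP, gas phase; throughout this class one molecule becomes two; for both reaction energies the reactant side's energy is taken off the product side's: a difference between the separate, relaxed molecules of the two sides; 298.15 K, every species an ideal gas at 1 atm. The correction of this step is -16.0 kcal/mol: its reaction energy is 0.2 kcal/mol in electronic energy and -15.8 kcal/mol in free energy. One molecule ends as two, so vibration has turned into free motion: the entropy term alone comes to -13.3 kcal/mol; zero-point energy and thermal enthalpy make up the other -2.7 kcal/mol of the correction. Over all 8,144 computed steps in which one molecule becomes two, whatever their class, none larger than 24 non-hydrogen atoms, -15.1 kcal/mol is the median correction, and from -17.1 kcal/mol to -13.3 kcal/mol lie four in five; a step of an unknown class can go by this: take 15.1 kcal/mol off its electronic reaction energy, give or take 2.0 kcal/mol. That margin comes from the steps counted, most of which lose a small molecule, and does not hold for every class: many steps that split a molecule take off about 18 kcal/mol. In this class by itself 149 steps are counted: a median correction of -16.5 kcal/mol, with four in five from -17.0 kcal/mol to -15.8 kcal/mol; this step lies inside that range. The reaction energy in free energy of a further step of this class is estimated by its electronic reaction energy less 16.5 kcal/mol, the margin being 0.7 kcal/mol, as far as that range reaches from the median; neither margin says how accurate a reaction energy is at this level: each measures the spread of the correction. On this step, by the count of molecules alone, 0.2 kcal/mol less 15.1 kcal/mol gives -14.9 kcal/mol, 0.9 kcal/mol from the computed -15.8 kcal/mol: inside the count's margin of 2.0 kcal/mol. By the class's rule the estimate is 0.2 kcal/mol less 16.5 kcal/mol, or -16.3 kcal/mol: a gap of 0.5 kcal/mol to the computed -15.8 kcal/mol, inside that rule's margin of 0.7 kcal/mol; here the class's rule comes nearer.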